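`CCC(=O)c1ccc[c:5]([C:7](=O)[N:8]=[N+:3]=[N-:1])c1`

Groups at the reacting atoms, as drawn: ring carbon C5 carries the acyl azide, its carbonyl carbon C7 holds an oxygen and N8, and the nitrogen chain runs from N8 through N3 to the terminal N1. The step as drawn is `CCC(=O)c1ccc[c:5]([C:7](=O)[N:8]=[N+:3]=[N-:1])c1>>CCC(=O)c1ccc[c:5]([N:8]=[C:7]=O)c1.[N:3]#[N:1]`. As drawn, from left to right, this step is a Curtius rearrangement.

Left side, one molecule, `CCC(=O)c1ccc[c:5]([C:7](=O)[N:8]=[N+:3]=[N-:1])c1`: an acyl azide on a benzene ring, with a propanoyl group on the ring carbon meta to C5. In the azide chain N3 has a formal plus charge and N1 a formal minus charge, and N8 is bonded to C7 and N3. C7 has three partners: C5, its oxygen and N8.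

Right side, two molecules. `CCC(=O)c1ccc[c:5]([N:8]=[C:7]=O)c1` is an aryl isocyanate with a propanoyl group meta to C5, and `[N:3]#[N:1]` is dinitrogen, made of N3 and N1, with no formal charge on either atom.

One bond forms, C5-N8, and two break, C5-C7 and N8-N3. The ring carbon C5 therefore carries nitrogen on the right where it carried carbon on the left. N8 has C5 and C7 as its partners on the product side. C7-N8 rises to a double bond, and C7 has two partners there, N8 and its oxygen, with a double bond to each. N3-N1 rises to a triple bond.

Both levels are run on one set of geometries, from B3LYP-D3(BJ)/def2-SVP; by reaction energy is meant the difference between the separate, relaxed molecules of the two sides; all energies are electronic energies in the gas phase. The reaction energy of this step is -46.9 kcal/mol at B3LYP/def2-SVP, -43.8 kcal/mol at B3LYP-D3(BJ)/def2-SVP, a shift of +3.1 kcal/mol. Over 224 counted steps of this class, the median shift is +3.2 kcal/mol, with eight of ten between +2.4 kcal/mol and +3.8 kcal/mol; among those counted, this step lies inside that span. For a further step of this class, add 3.2 kcal/mol to its reaction energy at B3LYP/def2-SVP to estimate the one at B3LYP-D3(BJ)/def2-SVP, give or take 0.8 kcal/mol (how far that span reaches from its median); the margin is on the shift between the two levels alone, not on how accurate either level is. Worked on this step, -46.9 kcal/mol plus 3.2 kcal/mol makes -43.7 kcal/mol; the calculation at B3LYP-D3(BJ)/def2-SVP has -43.8 kcal/mol; the two values lie 0.1 kcal/mol apart, inside the margin. This step's reaction energy is better taken from ωB97M-V/def2-TZVP, which on the same geometries gives -52.7 kcal/mol.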